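What can be read off the drawing before any number is asked for? The reactant `COC[CH:5]([OH:1])[CH2:4]C` carries a hydroxyl group, O1-H1, on carbon C5. C5 also bears a methoxymethyl group on one side and the methylene carbon C4 on the other, and C4 carries a methyl group. The products are `COC[CH:5]=[O:1]` and `C[CH3:4]`. To get there, O1-H1 breaks, C5-C4 breaks, and C4-H1 forms, while C5-O1 rises to a double bond. The reacting atoms O1, C5, C4 and H1 close a ring of four atoms at the transition state.

What would one anticipate from that alone? The forecaster reasoned that a ring this tight is poorly aligned for handing over a hydrogen, so that the barrier should be large. The forecaster thought that the saturated ether group next to C5 could give the forming carbonyl no real help. It reasoned that the alkyl substitution at C5 should take something off the cost, but that the price of cutting two strong bonds in one small ring should remain the main term. On the hydrogen transfer, the forecaster expected the loosening of O1-H1 to run ahead of the building of C4-H1. The forecaster pictured the carbon-carbon bond as largely cut by the time of the saddle point, so the transition state was expected to lie late. The forecaster expected a single stage all the same, with the hydrogen transfer merging into the cleavage.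

Before any of this can be tested, two conventions have to be known. For the energies, barriers are counted from the minimum at the reactant end of the path; unless something else is named they are given in electronic energy, in the gas phase, at B3LYP-D3(BJ)/def2-SVP. For the bonds, bond orders are Wiberg bond orders in the IAO basis.

Where do the atoms of the ring stand at the start of the stretch that matters, and what has been paid by then? In the calculation, at 2% of the stretch of the path in which the bonds change the electronic energy at B3LYP-D3(BJ)/def2-SVP in the gas phase is 34.8 kcal/mol above the minimum at the reactant end of the path, with C4-H1 at 1.99 Å (bond order 0.02), O1-H1 at 0.97 Å (0.81), C5-C4 at 1.87 Å (0.91).

The next thing to know is where the top of the path lies. On that scale, the transition state comes at 36% of the stretch of the path in which the bonds change. As to its character: the blind forecast that the transition state would be late does not hold: judged by how far the bond changes have come, the transition state is central.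

How far has each bond come at that top? For the hydrogen, O1-H1 is further along than C4-H1 at the transition state. For the carbon end, at the transition state, C4-H1 is less advanced than C5-C4. The midpoints of the changes can be set beside this: O1-H1 is half changed at 28% of the stretch of the path in which the bonds change, C5-C4 is half changed at 35% of that stretch, and C4-H1 is half changed at 45% of that stretch. On the sequence of the two bonds to hydrogen, the blind forecast that O1-H1 would change before C4-H1 along the path has the numbers leaning in its favour: they put O1-H1 ahead, though not by enough on every measure for a firm call.

How high is the top itself? The path's own level yields a barrier of 86.1 kcal/mol in electronic energy above the minimum at the reactant end of the path at B3LYP-D3(BJ)/def2-SVP in the gas phase. A single-point check on the same geometry comes out as a barrier of 88.2 kcal/mol in electronic energy above the minimum at the reactant end of the path at ωB97M-V/def2-TZVP//B3LYP-D3(BJ)/def2-SVP in the gas phase. The blind forecast of 76.0 kcal/mol for the barrier in electronic energy above the minimum at the reactant end of the path at B3LYP-D3(BJ)/def2-SVP in the gas phase came out 10.1 kcal/mol too low.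

Does the path show anything between the two ends other than this one summit? The blind forecast that the path would run in one stage holds: along the path the bonds change in one stage.

What remains is to look at the ring at the product end of the stretch, where ethane and the aldehyde part. There, at 97% of the stretch of the path in which the bonds change the electronic energy at B3LYP-D3(BJ)/def2-SVP in the gas phase is 40.4 kcal/mol above the minimum at the reactant end of the path, with C4-H1 at 1.06 Å (bond order 0.85), O1-H1 at 1.86 Å (0.01), C5-C4 at 2.34 Å (0.05).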